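Here is the problem as it is set. We are given `[H]/N=[CH:9]\[CH3:6].C[CH:7]=[CH2:1]>>N=[C:9]=[CH2:6].C[CH2:7][CH3:1]`, in which `[H]/N=C\C` hands two hydrogens to `C=CC` and leaves `C=C=N` and `CCC`. For the convention, barriers are counted from the separate reactants, each as the data set optimised it on its own; unless something else is named they are given in electronic energy, in the gas phase, at B3LYP-D3/TZVP. The energies are the RGD1 data set's own, at B3LYP-D3/TZVP; the set assigned the saddle point to this reaction with a trained classifier and reports no path followed from it at a DFT level; bond orders and charges are ours, at B3LYP-D3(BJ)/def2-SVP on the data set's geometries. We are asked how high the barrier is and what the reaction energy is.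

Let us read the structures. In the imine, C9 carries H9 and is bonded to the methyl carbon C6, which carries H6. In propene, C7 is the inner alkene carbon and C1 is the methylene end. On the product side the former H9 sits on C7 and the former H6 sits on C1. So C9-H9 breaks and C6-H6 breaks, while H9-C7 forms and H6-C1 forms. C6-C9 rises to a double bond, and C7-C1 drops to a single bond. Counting round, we have H6, C6, C9, H9, C7 and C1, so the reacting atoms close a ring of six.

What does one make of this without a computer? The forecaster reasoned that two strong bonds from carbon to hydrogen have to be stretched at once, and that the new pi bond of the cumulene would be only partly there at the top to pay for it. It thought that the lone pair on nitrogen might help H9 to leave, which should take something off the barrier. On the lengths, the forecaster argued that the methyl hydrogen is the weaker held and the more acidic of the two, so its bond should be the more stretched. The forecaster held that the bond at the imine carbon is the stronger one, so it should stay the shorter.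

Now the geometry. At the saddle point the calculation gives lengths of 1.36 Å for H9-C7 and 1.33 Å for H6-C1 and 1.34 Å for C9-H9 and 1.46 Å for C6-H6 at the transition state. For the two breaking bonds, C9-H9 at the transition state, 1.34 Å, is shorter than C6-H6, 1.46 Å. On the imine hydrogen, the blind forecast of 1.36 Å for C9-H9 at the transition state came out 0.02 Å too long, which counts as a hit. On the methyl hydrogen, the forecast of 1.42 Å for C6-H6 came out 0.04 Å too short, which counts as a hit.

Next we ask how far the bonds have changed, and we need a measure for that: charges are IAO charges and bond orders are Wiberg bond orders in the IAO basis, at B3LYP-D3(BJ)/def2-SVP on the data set's geometries. For the breaking pair, the bond order of C9-H9 at the transition state, 0.46, and that of C6-H6, 0.42, are about the same. For the forming pair, the bond order of H6-C1 at the transition state, 0.53, is larger than that of H9-C7, 0.46. The two carbon-carbon bonds of the ring come out as C6-C9 with a bond order of 1.32 at the transition state and C7-C1 with a bond order of 1.30. Over the four bonds to hydrogen, on average the four forming and breaking bonds stand at 52% of their change in bond order, and the saddle point is central.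

How high is it, then? The calculation gives a 58.4 kcal/mol barrier in electronic energy at B3LYP-D3/TZVP in the gas phase (above the separate reactants, each as the data set optimised it on its own). On the height, the blind forecast of 40.0 kcal/mol for the barrier in electronic energy at B3LYP-D3/TZVP in the gas phase (above the separate reactants, each as the data set optimised it on its own) came out 18.4 kcal/mol too low. Between the two sides the calculation gives a reaction energy of 2.2 kcal/mol in electronic energy at B3LYP-D3/TZVP in the gas phase (between the molecules of the two sides, each as the data set optimised it on its own). For the back reaction we write on the board a reverse barrier of 56.2 kcal/mol in electronic energy at B3LYP-D3/TZVP in the gas phase (above the separate products, each as the data set optimised it on its own).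

Answer: a barrier of 58.4 kcal/mol in electronic energy at B3LYP-D3/TZVP in the gas phase (above the separate reactants, each as the data set optimised it on its own); a reaction energy of 2.2 kcal/mol in electronic energy at B3LYP-D3/TZVP in the gas phase (between the molecules of the two sides, each as the data set optimised it on its own).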